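`FC(F)(F)[C:2]#[N+:5][O-:3].CO/[CH:1]=[CH:9]/[N+](=O)[O-]`

On seeing the two structures, the forecaster thought of a ring closure in which a three-atom unit adds across an alkene. The forecaster reasoned that the only coordinates worth watching would be the two new sigma bonds. It reasoned that the trifluoromethyl group should make C2 strongly electrophilic. The forecaster pictured the alkene as polarised by its methoxy and nitro groups, and it thought that the strongest interaction would be the one between C2 and C1, probably misreading that polarisation, which makes C9, not C1, the nucleophilic carbon. The carbon-carbon bond was therefore expected to run ahead of the carbon-oxygen bond, and the closure at C9 was expected to lag. The forecaster judged that both partners would be activated and complementary in polarity, so the climb should be an easy one for a reaction of this type; it was mistaken about the polarity, since joining C2 to C1 pairs two electrophilic carbons. It expected both new bonds to be still long at the saddle point, and it expected that saddle point to come early.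

What has to be known before any of this can be weighed? To begin with, who is who: partner A is `[O-:3][N+:5]#[C:2]C(F)(F)F`, which bears C2, O3 and N5, and partner B is `CO/[CH:1]=[CH:9]/[N+](=O)[O-]`, which bears C1 and C9. As drawn, `FC(F)(F)[C:2]#[N+:5][O-:3]` and `CO/[CH:1]=[CH:9]/[N+](=O)[O-]` give `CO[C@H:1]1[C:2](C(F)(F)F)=[N:5][O:3][C@@H:9]1[N+](=O)[O-]`. C2-C1 forms and O3-C9 forms, so the product holds a ring of five atoms. The methoxy group stands on C1, the nitro group on C9 and the trifluoromethyl group on C2.

How long is the carbon-carbon contact where the energy peaks? The optimised saddle point has C2-C1 at 2.05 Å at the transition state, against C2-C1 at 1.52 Å at the product end of the path. On this distance, the blind forecast of 2.15 Å for C2-C1 at the transition state came out 0.10 Å too long, which counts as a hit.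

And the carbon-oxygen contact? There the calculation finds O3-C9 at 2.35 Å, and the finished bond is O3-C9 at 1.39 Å at the product end of the path. The blind forecast of 2.55 Å for O3-C9 at the transition state came out 0.20 Å too long.

Lengths alone say nothing about how much bonding there is, and a second yardstick is needed; for it, the bond orders are of Wiberg's kind, in the IAO basis and the charges are IAO charges, at B3LYP-D3(BJ)/def2-SVP. By that yardstick C2-C1 has covered 39% of the way to its product bond order at the transition state, and O3-C9 has covered 22% of the way to its product bond order. Set side by side, the bond order of O3-C9 at the transition state, 0.22, is smaller than that of C2-C1, 0.38. The unevenness is expressed in the calculation as a synchronicity of 0.71 at the transition state. How much charge passes between the two molecules? In the computed structure partner A has taken up 0.03 e of charge at the transition state. Where along the way does the saddle point lie, then? For the pair, the two forming bonds have made 31% of their change in bond order on average at the transition state. As to its position, the blind forecast that the transition state would be early holds: this is an early transition state.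

What does it cost to get there? A convention has to be fixed before any energy is named: the level is ωB97M-V/def2-TZVP//B3LYP-D3(BJ)/def2-SVP in the gas phase and the energies are given in enthalpy, unless something else is named; a barrier is counted from the separated molecules. One may ask how the cost is shared between bending the molecules and letting them interact. In the decomposition, the 21.9 kcal/mol of electronic energy to distort partner A, the 7.9 kcal/mol of electronic energy to distort partner B and the electronic interaction energy of -17.8 kcal/mol between them add up to the barrier of 12.0 kcal/mol in electronic energy above the separated molecules at B3LYP-D3(BJ)/def2-SVP in the gas phase. Between the two molecules, the electronic distortion energy of partner A at B3LYP-D3(BJ)/def2-SVP in the gas phase, 21.9 kcal/mol, is larger than that of partner B, 7.9 kcal/mol. What lies at the far end of the path? The ring closure ends with a reaction energy in enthalpy between the separate, relaxed molecules of the two sides at ωB97M-V/def2-TZVP//B3LYP-D3(BJ)/def2-SVP in the gas phase that comes to -44.0 kcal/mol. How high is the climb itself, in the terms in which the question was put? The computed answer is a barrier of 17.1 kcal/mol in enthalpy above the separated molecules at ωB97M-V/def2-TZVP//B3LYP-D3(BJ)/def2-SVP in the gas phase. Here the blind forecast of 9.0 kcal/mol for the barrier in enthalpy above the separated molecules at ωB97M-V/def2-TZVP//B3LYP-D3(BJ)/def2-SVP in the gas phase came out 8.1 kcal/mol too low.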